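I begin with the bonds, and here is the drawing: `c1([c:1]cc(cc1Sc1ncccc1[N+]([O-])=O)Cl)N(C(C)=O)C[CH:7]=[CH2:5]>>c1([N+]([O-])=O)c(Sc2c3N(C(C)=O)C[CH:7][CH2:5][c:1]3cc(c2)Cl)nccc1`. C5-C1 has to form. C5-C7 falls to a single bond. No bond breaks. What happens here is an attack of an aryl radical on an allyl group that closes a six-membered ring.

Now the neighbours. In the reactant, C1 carries the unpaired electron. It is a carbon of the benzene ring and bears no hydrogen. C5 is the terminal methylene carbon of the allyl group. C7 is the inner carbon of that double bond and bears one hydrogen. The allyl group hangs on a nitrogen. That nitrogen also holds an acetyl group, and it stands on the ring carbon next to C1. The ring carbon on the other side of that one bears sulfur. The sulfur links to a pyridine ring with a nitro group. A chlorine stands on the benzene ring as well. In the product, C7 carries the unpaired electron.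

Two questions now. How close has C5 come to C1 at the saddle point? And how much has C5-C7 stretched there? The transition state has C5-C1 measuring 2.33 Å at the saddle. I set that beside C5-C1 of length 1.51 Å at the end of the path. For C5-C7 I line up three pictures: a C5-C7 distance of 1.32 Å at the reactant end, a C5-C7 distance of 1.35 Å at the saddle and a C5-C7 distance of 1.49 Å at the end of the path.

Now the energies. One note before any of them: energies are gas-phase free energy (Grimme's treatment of low modes, at 298 K and 1 atm), measured from the starting minimum. Geometries and energies are those of OrbMol v2, which is a neural network potential.

How high does the barrier lie? This step has a 6.2 kcal/mol barrier. And where does the step finish? It finishes with a reaction energy of -36.0 kcal/mol, between the two end minima. One initial conformer underlies the barrier. The potential approximates ωB97M-V/def2-TZVPD.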